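`CC(=O)c1ccc(/[C:2](=[CH:9]/[CH:1]=[CH2:5])[CH:6]=[CH2:3])cc1>>CC(=O)c1ccc([C:2]2=[CH:6][CH2:3][CH2:5][CH:1]=[CH:9]2)cc1`

`CC(=O)N/[C:2](=[CH:9]/[CH:1]=[CH2:5])[CH:6]=[CH2:3]>>CC(=O)N[C:2]1=[CH:6][CH2:3][CH2:5][CH:1]=[CH:9]1`

Each of the two reactions drawn here, read from left to right, is a 6 pi electrocyclic ring closure.

The two structures differ in one group, the one on C2. The 4-acetylphenyl member carries a benzene ring there, bonded to C2 through a ring carbon and bearing an acetyl group at the para position. The acetamido member carries an amide nitrogen there, bonded to C2 and bearing one hydrogen and an acetyl group. The rest of the two reactants is the same: a chain of six carbons running C3, C6, C2, C9, C1, C5, with double bonds at C6-C3, C9-C2 and C5-C1. Each reactant is a substituted hexatriene, and the chain ends in the methylene carbons C3 and C5.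

In both reactions one bond forms, C5-C3, and it closes a six-membered ring of C2, C6, C3, C5, C1 and C9. No bond breaks. C6-C3, C5-C1 and C9-C2 each drop to a single bond, while C1-C9 and C2-C6 each rise to a double bond.

The changed group therefore stands on an atom of the chain that is not one of the two atoms of the new bond. C2 lies two bonds from C3, through C6, and three bonds from C5, through C9 and C1. C2 itself exchanges its double bond to C9 for one to C6. Each product is a cyclohexadiene with the group still on C2 and with C3 and C5 as adjacent ring methylene carbons.

No lower barrier is named where the two lie within 1.0 kcal/mol; the zero of both barriers is the reactant at its lowest located minimum; each structure is the one optimised in the gas phase, with the solvent model added by a single-point calculation; electronic energy and the level B3LYP-D3(BJ)/def2-SVP apply to every barrier here.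

The 4-acetylphenyl member comes to a barrier of 26.6 kcal/mol in the gas phase, the acetamido member to one of 27.9 kcal/mol: the 4-acetylphenyl member has the lower barrier, by 1.3 kcal/mol.

For the 4-acetylphenyl member the barrier in a conductor-like polarizable continuum model of acetonitrile is 26.5 kcal/mol, for the acetamido member it is 27.5 kcal/mol; the gap, 1.0 kcal/mol, is too close to call.

From the gas phase to the conductor-like model of acetonitrile the 4-acetylphenyl member's barrier moves by -0.1 kcal/mol and the acetamido member's by -0.4 kcal/mol; the acetamido member's barrier less the 4-acetylphenyl member's makes a gap of +1.3 kcal/mol before the change and of +1.0 kcal/mol after, a move of 0.3 kcal/mol.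

With 146 pairs of 97 reactions of this class counted, barriers move by 0.2 kcal/mol in the median, gaps by 0.2 kcal/mol, each taken without its sign; in eight of ten pairs the gap moves by 0.5 kcal/mol at most; 92 of the pairs have a gap that is called in the gas phase: in the conductor-like model of acetonitrile the order is kept in 81 of these, turned round in none and too close to call in 11; this pair is among those counted.

When a further pair of the class is taken up, take the gap in the gas phase as the estimate of the gap in the conductor-like model of acetonitrile, usually to within 0.5 kcal/mol; a barrier by itself moves by 0.2 kcal/mol in the median, no further than a gap (0.2 kcal/mol); none of these numbers says how accurate the continuum model is.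

With 0.3 kcal/mol, the move of this pair's gap lies within the allowance of 0.5 kcal/mol; the order of the two is called in the gas phase and too close to call in the conductor-like model of acetonitrile.

How often such an estimate holds was counted on some computed cases of the class; for further cases it may hold less often.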